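`CC(=O)[CH:9]=[N+:6]=[N-:8].c1cc(C[C:3]#[CH:1])co1>>CC(=O)[C@@H:9]1[N:6]=[N:8][C:3](Cc2ccoc2)=[CH:1]1`

`CC[CH:9]=[N+:6]=[N-:8].c1cc(C[C:3]#[CH:1])co1>>CC[C@H:9]1[N:6]=[N:8][C:3](Cc2ccoc2)=[CH:1]1`

Taken from left to right as drawn, the one reaction is a 1,3-dipolar cycloaddition of a diazo compound to an alkyne and so is the other.

One swap separates the two: C9 carries an acetyl group in the acetyl member and an ethyl group in the ethyl member. Left-hand side of each, two molecules. One is the diazo compound, with the chain C9, N6, N8, a formal plus charge on N6 and a formal minus charge on N8. The other is the alkyne, the same in both members: C1 is the terminal carbon of the triple bond, and C3 carries a methylene link to a furan ring. Right-hand side of each, one molecule with a ring of five atoms: C9, N6, N8, C3, C1. New on that side: C9-C1 and N8-C3, and these two bonds close the ring. Gone: the third bond of the triple bond, leaving C1-C3 double, and the double bond at C9, as C9-N6 drops to a single bond. The formal charges are gone too. Note for later: on both sides the changed group is bonded directly to C9, so it sits on an atom whose bonds change. On the left that atom is the end of the diazo chain; on the right it is the ring atom between N6 and C1.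

What is compared throughout is the electronic reaction energy at B3LYP-D3(BJ)/def2-SVP; one definition serves both members: right-hand side less left-hand side, taken between the separate, relaxed molecules of the two sides; lower means more negative or less positive, and a lower member is named only where the two differ by more than 1.0 kcal/mol; in the solvent model no structure is relaxed again: reactants and products stand as optimised in the gas phase.

The reaction energies in the gas phase are -48.6 kcal/mol (the acetyl member) and -58.8 kcal/mol (the ethyl member): a difference of 10.2 kcal/mol, and the ethyl member lies lower.

For the reaction energy in a conductor-like polarizable continuum model of acetonitrile the calculation returns -47.2 kcal/mol for the acetyl member and -59.1 kcal/mol for the ethyl member, so that the ethyl member lies 11.9 kcal/mol lower.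

The difference, the ethyl member's reaction energy less the acetyl member's, is itself a reaction energy: that of a formal exchange, the ethyl member's reaction run forwards and the acetyl member's run backwards.

As the medium changes, the acetyl member's reaction energy shifts by +1.4 kcal/mol, the ethyl member's by -0.3 kcal/mol; the difference was -10.2 kcal/mol and becomes -11.9 kcal/mol: a change of 1.7 kcal/mol.

For 329 pairs from 315 reactions of the class, by size, reaction energies shift by 1.0 kcal/mol in the median and differences change by 0.6 kcal/mol; eight in ten differences change by no more than 1.6 kcal/mol; a lower member is named in the gas phase in 261 pairs; in the conductor-like model of acetonitrile that member stays lower in 227, gives way in none, and the call is too close in 34; this pair is part of that count.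

Given a further pair from this class, the difference in the conductor-like model of acetonitrile can be put equal to the one in the gas phase, a rule that is off by 1.6 kcal/mol or less eight times out of ten; of the 261 ranked pairs the ranking survives in 227; for a single reaction energy the median shift is 1.0 kcal/mol, above the difference's 0.6 kcal/mol yet under two times that; the 1.6 kcal/mol reflects how the differences scatter, not how accurate the continuum model is.

This pair's own difference changes by 1.7 kcal/mol between the two settings, outside the rule's 1.6 kcal/mol; the ethyl member stays the lower member, in the gas phase and in the conductor-like model of acetonitrile.

How often such an estimate holds was counted on some computed cases of the class; for further cases it may hold less often.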